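As drawn, `Brc1ccc(-[c:2]2[n:7][n:3][cH:4][n:5][n:8]2)cc1.C[C:11]#[CH:6]>>C[C:11]1=[CH:6][C@@H:4]2[N:3]=[N:7][C@@:2]1(c1ccc(Br)cc1)[N:8]=[N:5]2` has a para-bromophenyl group on C2 and a hydrogen on C4, the two ring carbons of the azine, while the alkyne carries a methyl group on C11 and a hydrogen on C6. As drawn, from left to right, this step is a Diels-Alder reaction of an azine with an alkyne. The azine `Brc1ccc(-[c:2]2[n:7][n:3][cH:4][n:5][n:8]2)cc1` is a six-membered ring of two carbon atoms and four nitrogen atoms, in which N7 and N8 flank C2, N3 and N5 flank C4, and the nitrogen atoms stand in two adjacent pairs, N7-N3 and N8-N5. Its partner `[CH:6]#[C:11]C` is propyne, with the triple bond C11-C6 at the end of a three-carbon chain. The product `C[C:11]1=[CH:6][C@H:4]2[N:5]=[N:8][C@:2]1(c1ccc(Br)cc1)[N:7]=[N:3]2` is one bicyclic molecule with C2 and C4 as bridgeheads and three bridges of two atoms each between them: N7-N3, N8-N5 and C11-C6. C2-C11 forms and C4-C6 forms; no bond is gone on the product side. The new bonds join the carbon bearing the para-bromophenyl group to the carbon bearing the methyl group, and the two hydrogen-bearing carbons to each other. In the former azine ring, C2-N7 drops to a single bond, as do C2-N8, N3-C4 and N5-C4, while N7-N3 rises to a double bond, as does N8-N5. C11-C6 is a triple bond on the left of the arrow and a double bond on the right. Both bridgeheads are drawn as stereocentres.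

The geometries come from B3LYP-D3(BJ)/def2-SVP and stay the same at both levels; by reaction energy is meant the difference between the separate, relaxed molecules of the two sides; electronic energies in the gas phase are used throughout. From M06-2X/def2-TZVP to ωB97M-V/def2-TZVP this step's reaction energy goes from -33.2 kcal/mol to -36.7 kcal/mol: a shift of -3.5 kcal/mol. Within the class, over 182 counted steps, shifts run from -4.0 kcal/mol to -2.2 kcal/mol in eight cases of ten, with a median of -3.1 kcal/mol; among those counted, this step lies inside that span. On a further step of the class, take 3.1 kcal/mol off its reaction energy at M06-2X/def2-TZVP to estimate the one at ωB97M-V/def2-TZVP, give or take 0.9 kcal/mol, that span's farthest reach from its median; the margin tells how well the one level can stand in for the other in this class, not how accurate either is. On this step: -33.2 kcal/mol less 3.1 kcal/mol gives -36.3 kcal/mol; at ωB97M-V/def2-TZVP the calculation gives -36.7 kcal/mol, a gap of 0.4 kcal/mol, inside the margin; without the median shift the two values lie 3.5 kcal/mol apart.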